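Which bonds change when this silicon compound reacts, and what barrier does the step have in two kinds of calculation?

Start with the groups on and next to the reacting atoms, as drawn in `C[Si:7](C)(C)[CH2:3][C:8](c1ccccc1F)=[O:1]>>C[Si:7](C)(C)[O:1][C:8](c1ccccc1F)=[CH2:3]`. Si7 bears three methyl groups, and its fourth bond goes to the methylene carbon C3. C3 bears two hydrogens and is bonded to the carbonyl carbon C8. C8 holds O1 through a double bond, and its third neighbour is a benzene ring. That ring carries a fluorine on the ring carbon next to the one bonded to C8. The reactant is therefore a ketone with an aryl ring on one side and a silylmethyl group on the other. O1 has no neighbour but C8.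

As drawn, from left to right, this step is a 1,3-shift of a silyl group from carbon to oxygen.

Now take the four reacting atoms in turn. They form a chain as drawn: Si7, C3, C8, O1. C3 and O1 are both attached to C8, so the silyl group changes places between two atoms that flank one carbon. On the silicon side, Si7-C3 breaks and Si7-O1 forms. Along the carbon skeleton, C3-C8 rises to a double bond and C8-O1 drops to a single bond. The three methyl groups stay on Si7 and the two hydrogens stay on C3, so no hydrogen changes its atom. The bond from C8 to the ring and the fluorine on the ring are also untouched. The product is a silyl enol ether: O1 now bridges silicon and C8, and C3 is a methylene end doubly bonded to C8.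

Geometries from B3LYP-D3(BJ)/def2-SVP; on them electronic energies in the gas phase, barriers from the reactant at its lowest located minimum. The barrier of this step: 33.6 kcal/mol at B3LYP/def2-SVP; 34.9 kcal/mol at B3LYP-D3(BJ)/def2-SVP; the move, +1.3 kcal/mol. The 118 steps of its class computed alike show +1.0 kcal/mol in the median for that change, eight of ten between -0.1 kcal/mol and +1.7 kcal/mol: this step lies inside that span. In eight of ten or more of these steps the class's median, added to the barrier at B3LYP/def2-SVP, gave the barrier at B3LYP-D3(BJ)/def2-SVP to within 1.1 kcal/mol: on a next step of the class computed alike allow for that much. For this step too the sum came within the allowance: 34.6 kcal/mol, 0.3 kcal/mol from its barrier at B3LYP-D3(BJ)/def2-SVP; without the median added the miss is 1.3 kcal/mol; this step is one of the 118 steps counted.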